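Question: how high is the barrier of the step `COC(=O)[CH:1]=[N+:4]=[N-:3].CC(=O)OC[C:6]#[C:9]C>>COC(=O)[C@H:1]1[N:4]=[N:3][C:6](COC(C)=O)=[C:9]1C`, and how far does that number differ from level to level on one set of optimised structures?

Answer: two new bonds form, C1-C9 and N3-C6, and no bond is drawn as breaking. C1-N4 drops to a single bond. C9-C6, a triple bond on the left, stands as a double bond on the right. N4-N3 is drawn as a double bond on both sides. The step drawn here, read from left to right, is a 1,3-dipolar cycloaddition of a diazo compound to an alkyne.

Now the structures. C1 carries the methyl ester group and one hydrogen, and N3 is the terminal nitrogen of the diazo unit. In the alkyne, C6 bears the acetoxymethyl group and C9 the methyl group. The chain C1, N4, N3 joins the two alkyne carbons at both of its ends, so the product holds a ring of five atoms.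

The saddle point and the minima on both sides were optimised at B3LYP-D3(BJ)/def2-SVP. At the saddle point the reacting atoms form a ring of five atoms, and the carbonyl group on C1 is s-trans. Every other level is a single point on those structures. Two questions are open: how high is the barrier at each level, and how far does each one stand from the level of the geometry?

Unless the sentence names something else, read every energy as electronic energy at B3LYP-D3(BJ)/def2-SVP in the gas phase and every barrier as measured from the separated molecules. The level of the geometry itself gives the step a 14.7 kcal/mol barrier at B3LYP-D3(BJ)/def2-SVP in the gas phase, in electronic energy, above the separated molecules.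

A change of basis set alone leads to a 19.2 kcal/mol barrier at B3LYP-D3(BJ)/def2-TZVP//B3LYP-D3(BJ)/def2-SVP in the gas phase, in electronic energy, above the separated molecules. The next single point carries a 23.3 kcal/mol barrier at B3LYP/6-31G(d)//B3LYP-D3(BJ)/def2-SVP in the gas phase, in electronic energy, above the separated molecules. Three further functionals remain, all on the same basis set. The first of them assigns the step an 18.2 kcal/mol barrier at PBE0-D3(BJ)/def2-TZVP//B3LYP-D3(BJ)/def2-SVP in the gas phase, in electronic energy, above the separated molecules. The second assigns it a 23.1 kcal/mol barrier at M06-2X/def2-TZVP//B3LYP-D3(BJ)/def2-SVP in the gas phase, in electronic energy, above the separated molecules. The third closes the series with a 23.6 kcal/mol barrier at ωB97X-D/def2-TZVP//B3LYP-D3(BJ)/def2-SVP in the gas phase, in electronic energy, above the separated molecules.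

Now the reaction energies, in the same sequence of levels. The geometry's own level has a reaction energy of -48.1 kcal/mol at B3LYP-D3(BJ)/def2-SVP in the gas phase, in electronic energy, between the separate, relaxed molecules of the two sides. The change of basis set leads to a reaction energy of -42.0 kcal/mol at B3LYP-D3(BJ)/def2-TZVP//B3LYP-D3(BJ)/def2-SVP in the gas phase, in electronic energy, between the separate, relaxed molecules of the two sides. The next single point carries a reaction energy of -43.3 kcal/mol at B3LYP/6-31G(d)//B3LYP-D3(BJ)/def2-SVP in the gas phase, in electronic energy, between the separate, relaxed molecules of the two sides. The three further functionals bring a reaction energy of -51.8 kcal/mol at PBE0-D3(BJ)/def2-TZVP//B3LYP-D3(BJ)/def2-SVP in the gas phase, in electronic energy, between the separate, relaxed molecules of the two sides, then a reaction energy of -44.5 kcal/mol at M06-2X/def2-TZVP//B3LYP-D3(BJ)/def2-SVP in the gas phase, in electronic energy, between the separate, relaxed molecules of the two sides. The last of them has a reaction energy of -48.4 kcal/mol at ωB97X-D/def2-TZVP//B3LYP-D3(BJ)/def2-SVP in the gas phase, in electronic energy, between the separate, relaxed molecules of the two sides.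

What remains is the second question, the shift of each barrier against the level of the geometry. For the change of basis set, from B3LYP-D3(BJ)/def2-SVP to B3LYP-D3(BJ)/def2-TZVP//B3LYP-D3(BJ)/def2-SVP the barrier, counted from the separated molecules, rises by 4.5 kcal/mol; both barriers are in electronic energy in the gas phase. For the next single point, from B3LYP-D3(BJ)/def2-SVP to B3LYP/6-31G(d)//B3LYP-D3(BJ)/def2-SVP the barrier, counted from the separated molecules, rises by 8.6 kcal/mol; both barriers are in electronic energy in the gas phase. Among the three further functionals, from B3LYP-D3(BJ)/def2-SVP to PBE0-D3(BJ)/def2-TZVP//B3LYP-D3(BJ)/def2-SVP the barrier, counted from the separated molecules, rises by 3.5 kcal/mol; both barriers are in electronic energy in the gas phase. In the second of them, from B3LYP-D3(BJ)/def2-SVP to M06-2X/def2-TZVP//B3LYP-D3(BJ)/def2-SVP the barrier, counted from the separated molecules, rises by 8.4 kcal/mol; both barriers are in electronic energy in the gas phase. For the third, from B3LYP-D3(BJ)/def2-SVP to ωB97X-D/def2-TZVP//B3LYP-D3(BJ)/def2-SVP the barrier, counted from the separated molecules, rises by 8.9 kcal/mol; both barriers are in electronic energy in the gas phase.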